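The forecaster thought at once of a strong donor facing a reluctant acceptor. I write the step down as drawn: `C[N+:6](=[CH2:4])[CH2-:1].COC(=O)O[CH:3]=[C:2](C)C>>COC(=O)O[C@@H:3]1[CH2:4][N:6](C)[CH2:1][C:2]1(C)C`. As drawn, from left to right, this step is a 1,3-dipolar cycloaddition of an azomethine ylide to an alkene. Partner A is `[CH2:4]=[N+:6]([CH2-:1])C`, which bears C1, C4 and N6, and partner B is `COC(=O)O[CH:3]=[C:2](C)C`, which bears C2 and C3.

I read the atoms one at a time. C1 and C4 are the two methylene ends on N6. N6 also carries a methyl group. C3 carries one hydrogen and the oxygen of the methoxycarbonyloxy group. C2 carries two methyl groups. C4-C3 is one new bond and C1-C2 is the other. C3-C2 drops to a single bond, and so does C4-N6. The drawn product has a five-membered ring of N6, C1, C2, C3 and C4.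

Now I follow the reasoning made from these structures alone. The forecaster reasoned that the filled orbital of partner A should push into the empty orbital of partner B. It reasoned that the oxygen on C3 and the methyl groups on C2 should make partner B electron-rich. Such a reluctant acceptor should raise the barrier relative to an electron-poor alkene.

The lengths came next in that reasoning. The forecaster reasoned that C1 would have a harder approach to C2 with its two methyl groups. That contact should be the longer one at the transition state. The forecaster reasoned that C3 would carry the larger coefficient in the empty orbital. C4-C3 should then be the shorter contact.

The forecaster expected a strongly exothermic step from the two new sigma bonds. Such a step should put the transition state early on the path.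

I turn to the calculation now. Here the level is ωB97M-V/def2-TZVP//B3LYP-D3(BJ)/def2-SVP in the gas phase, energies are told in electronic energy and a barrier is measured from the complex of the two partners, save where something else is named. I start with the path itself. The path runs in one stage.

How high is the climb? With the saddle point and the minima on both sides kept as optimised at B3LYP-D3(BJ)/def2-SVP, the barrier in electronic energy above the complex of the two partners in the gas phase comes to 6.0 kcal/mol at B3LYP-D3(BJ)/def2-SVP, 5.0 kcal/mol at B3LYP-D3(BJ)/6-31G(d), 7.0 kcal/mol at M06-2X/6-311+G(d,p), 7.3 kcal/mol at ωB97X-D/def2-SVP and 7.8 kcal/mol at ωB97M-V/def2-TZVP. The blind forecast of 14.0 kcal/mol for the barrier in electronic energy above the complex of the two partners at ωB97M-V/def2-TZVP//B3LYP-D3(BJ)/def2-SVP in the gas phase was 6.2 kcal/mol too high.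

I take the whole step next. Its two ends lie apart by a -67.4 kcal/mol reaction energy between the minima at the two ends of the path, in electronic energy at ωB97M-V/def2-TZVP//B3LYP-D3(BJ)/def2-SVP in the gas phase.

What does distortion cost each partner? The electronic distortion energy of partner A at B3LYP-D3(BJ)/def2-SVP in the gas phase, 6.4 kcal/mol, is smaller than that of partner B, 7.9 kcal/mol. Against that stands an electronic interaction energy of -16.4 kcal/mol between the two distorted partners at the transition state at B3LYP-D3(BJ)/def2-SVP in the gas phase. I go to the frontier orbitals. The gap from the HOMO of partner A to the LUMO of partner B at B3LYP-D3(BJ)/def2-SVP, 4.4 eV, is smaller than the gap from the HOMO of partner B to the LUMO of partner A at B3LYP-D3(BJ)/def2-SVP, 6.3 eV.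

I move to the saddle point and take one contact at a time. The optimised structure has C4-C3 measuring 2.41 Å at the transition state. The forecast of 2.15 Å for C4-C3 was 0.26 Å too short.

I go on to the other contact. The same structure has C1-C2 measuring 2.48 Å. The forecast of 2.45 Å for C1-C2 was 0.03 Å too short, which counts as a hit.

For comparison, the finished ring has C4-C3 measuring 1.54 Å at the product end of the path and C1-C2 measuring 1.54 Å.

Charge and bond order come next. The charges are IAO charges and the bond orders are of Wiberg's kind, in the IAO basis, at B3LYP-D3(BJ)/def2-SVP. I look at charge flow. Partner A has given up 0.13 e of charge at the transition state. I look at the bonds of the dipole and the alkene. The saddle point carries a C4-N6 bond order of 1.33 at the transition state, a C3-C2 bond order of 1.57 and an N6-C1 bond order of 1.33.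

How far have the new bonds come? In the calculation the saddle point has a C4-C3 bond order of 0.26 and a C1-C2 bond order of 0.24. On average the two forming bonds stand at 25% of their change in bond order. The blind forecast that the transition state would be early holds: the saddle point is early.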